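I look at the drawn structures first: `C1(NCC[CH2:3][N:5]1Cc1ccc(CC)cc1)=S.[N:1]1([O:8])C(c2ccccc2C1=O)=O>>c1(ccc(C[N:5]2[CH:3]CCNC2=S)cc1)CC.[OH:8][N:1]1C(c2ccccc2C1=O)=O`. The substrate has a six-membered ring with a thiocarbonyl group between its two nitrogens. N5 carries a benzyl group with an ethyl group on its benzene ring. C3 is a ring carbon bonded to N5. The phthalimide oxyl carries O8 on N1. I read the change off the drawing. C3-H3 breaks. H3-O8 forms. As drawn, the step is a hydrogen atom transfer to the phthalimide N-oxyl radical.

Now I weigh the forecast. The forecaster saw the drawings, the bonds that change, the method and what was asked, but no number. The forecaster mistakenly reasoned that two flanking acyl groups would stabilise the oxyl radical, so the new bond to O8 should be fairly modest; in fact these groups destabilise the radical relative to a dialkyl nitroxide and strengthen that bond. It reasoned that the lone pair on N5 would weaken the bond from C3 to H3. That lone pair should be largely committed to the thiocarbonyl group, so the help should be smaller than in a simple amine. The forecaster expected polar effects to favour the step. The forecaster assumed that the two partners would be well bound through the sulfur and the nitrogen-hydrogen group. It reasoned that part of this binding would be lost when O8 must point at C3, and that this would raise the barrier. The forecaster judged the barrier from this balance. The forecaster expected a slightly late transition state. H3 should lie a little closer to O8 than to C3. It guessed a length for each of the two bonds there.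

I turn to the calculation. Behind both geometries and energies stands a neural network potential, OrbMol v2. The potential imitates ωB97M-V with def2-TZVPD. Every electronic energy includes a correction from a small network trained on like steps at the potential's target DFT level. Barriers are counted from the two partners' complex, as gas-phase electronic energy.

I want the energy of the whole step. For that I note a reaction energy that comes to 7.3 kcal/mol, between the minima at either end, with the products still together as one complex. Now the height. The climb comes out as a 20.5 kcal/mol barrier. The blind guess of 14.0 kcal/mol for the barrier lies 6.5 kcal/mol under the calculated value. Only one starting conformer and arrangement of the partners was followed.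

I move to the geometry and take the neighbouring bonds. The computation finds N5-C3 at 1.46 Å at the path's start, an N5-C3 distance of 1.41 Å in the transition structure and an N5-C3 distance of 1.38 Å at the product end. On the oxyl side I find N1-O8 of length 1.25 Å at the reactant end of the path, an N1-O8 distance of 1.32 Å at the transition state and an N1-O8 distance of 1.36 Å in the path's last minimum.

Now the bond that breaks, C3-H3. The optimised structures have a C3-H3 distance of 1.09 Å at the reactant end of the path and a C3-H3 distance of 1.29 Å at the saddle point. The forecast of 1.30 Å for C3-H3 is 0.01 Å longer than the calculated value.

One bond remains, the new one to O8. The product has H3-O8 of length 0.98 Å at the end of the path. The saddle point has H3-O8 at 1.28 Å. The forecast of 1.21 Å for H3-O8 is 0.07 Å shorter than the calculated value. Electronic energies include no zero-point energy, and a hydrogen moves in this step.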